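`[CH3:6][OH:1].COc1cccc([C:7](C(F)F)=[O:8])c1>>[CH2:6]=[O:1].COc1cccc([C@H:7](C(F)F)[OH:8])c1`

`[CH3:6][OH:1].FC(F)[C:7](C1CCCC1)=[O:8]>>[CH2:6]=[O:1].FC(F)[C@@H:7](C1CCCC1)[OH:8]`

Each of the two reactions drawn here, read from left to right, is an uncatalysed transfer of two hydrogens from an alcohol to a carbonyl group.

The single change between the two structures is the group on C7: the 3-methoxyphenyl member carries a 3-methoxyphenyl group there, the cyclopentyl member a cyclopentyl group. In the 3-methoxyphenyl member this group is a benzene ring joined to C7 through one ring carbon, with one ring atom between that carbon and the carbon that holds the methoxy group. In the cyclopentyl member it is a saturated ring of five carbons, joined to C7 through one of them. The rest of the two drawings is shared. The alcohol in both is methanol, with C6 bonded to O1, H6 on C6 and H1 on O1. The carbonyl partner in both is a ketone: C7 is double-bonded to O8 and also holds a difluoromethyl group. In both reactions H6 passes from C6 to C7 and H1 passes from O1 to O8: the bonds H6-C7 and H1-O8 form, and H6-C6 and O1-H1 break. C6-O1 rises to a double bond and C7-O8 drops to a single bond. The varied group stands directly on C7, a reacting atom that gains a bond to the former H6. The products are formaldehyde, from C6 and O1, and a secondary alcohol in which C7 holds the former H6, the hydroxyl group made of O8 and the former H1, the difluoromethyl group and the varied group.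

The energies in both media rest on the geometries optimised in the gas phase; electronic energy and the level B3LYP-D3(BJ)/def2-SVP apply to every barrier here; gaps of 1.0 kcal/mol or less are left uncalled; a barrier means, for both members, the height above the separated molecules. The barriers in the gas phase are 22.2 kcal/mol for the 3-methoxyphenyl member and 20.1 kcal/mol for the cyclopentyl member; the gap is 2.1 kcal/mol, and the lower barrier is the cyclopentyl member's. For the 3-methoxyphenyl member the barrier in a conductor-like polarizable continuum model of toluene is 23.3 kcal/mol, for the cyclopentyl member it is 21.1 kcal/mol: the cyclopentyl member has the lower barrier, by 2.2 kcal/mol. From the gas phase to the conductor-like model of toluene the 3-methoxyphenyl member's barrier moves by +1.1 kcal/mol and the cyclopentyl member's by +1.0 kcal/mol; the gap between the two, counted as the cyclopentyl member's barrier less the 3-methoxyphenyl member's, changes from -2.1 kcal/mol to -2.2 kcal/mol, by 0.1 kcal/mol. For the 257 pairs counted in this class, which 234 reactions make up, a gap moves by 0.2 kcal/mol in the median where a barrier moves by 1.4 kcal/mol (sizes alone), and by 0.5 kcal/mol or less in eight pairs of ten; 139 of the pairs have a gap that is called in the gas phase: in the conductor-like model of toluene the order is kept in 124 of these, turned round in none and too close to call in 15; the class's count takes in this pair too. As for a further pair of this class, the estimate of the gap in the conductor-like model of toluene is the gap in the gas phase, to within 0.5 kcal/mol in eight cases of ten; a barrier by itself moves by 1.4 kcal/mol in the median, at least twice as far as a gap (0.2 kcal/mol); how true the continuum model is lies outside these numbers. Here the gap moves by 0.1 kcal/mol, which is within the allowance of 0.5 kcal/mol; the order of the two holds, with the cyclopentyl member the lower in the gas phase as in the conductor-like model of toluene.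

How often such an estimate holds was counted on some computed cases of the class; for further cases it may hold less often.

On the same geometries the more reliable ωB97M-V/def2-TZVP gives gas-phase barriers of 31.3 kcal/mol for the 3-methoxyphenyl member and 29.8 kcal/mol for the cyclopentyl member.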